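Which bonds change in `CN(C)C(=O)[CH:1]1[CH2:6][C:9](=O)[CH2:5]1>>CN(C)C(=O)[CH:1]=[CH2:5].O=[C:9]=[CH2:6]`, and what comes out of it?

C6-C1 and C5-C9 have to break, and no bond forms between atoms that were apart. As drawn, from left to right, this step is a [2+2] cycloreversion of a cyclobutanone to a ketene and an alkene. Start with the reactant, whose four-membered ring runs from C1 to C6, on to C9, on to C5 and back to C1. C9 is the ketone carbon: it carries the doubly bonded oxygen and stands between the two methylene carbons, C5 and C6. C1, across the ring from C9, carries one hydrogen and the dimethylamide group. The ring gives two separate molecules. C1-C5 rises to a double bond, and this gives the alkene `[CH2:5]=[CH:1]C(=O)N(C)C`, in which C1 bears the dimethylamide group and C5 is the methylene end. C6-C9 rises to a double bond too, and this gives the ketene `[CH2:6]=[C:9]=O`, in which C9 has double bonds to both C6 and its oxygen.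

On geometries from B3LYP-D3(BJ)/def2-SVP throughout: electronic energies in the gas phase, with barriers from the reactant at its lowest located minimum. Between B3LYP/def2-SVP and B3LYP-D3(BJ)/def2-SVP this step's barrier moves by -0.7 kcal/mol: from 49.6 kcal/mol to 48.9 kcal/mol. The 53 steps of its class computed alike show -0.7 kcal/mol in the median for that change, eight of ten between -1.2 kcal/mol and -0.3 kcal/mol: this step lies inside that span. Take the barrier at B3LYP/def2-SVP of a next step computed alike and add the median of its class; the barrier at B3LYP-D3(BJ)/def2-SVP should lie within 0.5 kcal/mol of that: eight of ten or more of the steps counted came within the allowance. This step's own barriers, 49.6 kcal/mol at B3LYP/def2-SVP and 48.9 kcal/mol at B3LYP-D3(BJ)/def2-SVP, differ by 0.7 kcal/mol; the sum with the median is 48.9 kcal/mol, 0.0 kcal/mol the distance left: within the allowance. This step is one of the 53 steps counted.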